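How far along its path does the saddle point of the step `CC(=O)/[CH:8]=[CH:2]/[CH:1]=[CH:6]\[CH:5]=[CH2:9]>>CC(=O)[C@H:8]1[CH2:9][CH:5]=[CH:6][CH:1]=[CH:2]1` lie, and where does that place the step among the others of its class?

As drawn, an acetyl group sits on C8, its carbonyl carbon bonded directly to that atom, and it is the one substituent anywhere on the chain. C8 also carries one hydrogen. C9, at the opposite end of the chain, is a methylene end with two hydrogens. C2, the neighbour of C8, and C5, the neighbour of C9, each carry one hydrogen, and so do the inner atoms C1 and C6. The reactant is an open chain of six carbons, running C8, C2, C1, C6, C5, C9, with three carbon-carbon double bonds alternating with two single bonds. C2-C8, C6-C1 and C9-C5 are the double bonds as drawn; C1-C2 and C5-C6 are the single bonds. The double bond C2-C8 is drawn trans, and C6-C1 is drawn cis.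

As drawn, from left to right, this step is a 6 pi electrocyclic ring closure.

The two ends of the chain meet: C9-C8 forms, joining the methylene end to the carbon that bears the acetyl group. This is the one new bond, and none breaks. The remaining changes run along the chain. C9-C5 drops to a single bond, C6-C1 drops to a single bond, and C2-C8 drops to a single bond, while C5-C6 rises to a double bond and C1-C2 rises to a double bond. No hydrogen moves between atoms: C9 keeps its two hydrogens and C8 its one. The product is a cyclohexadiene, a ring of six carbons that reads C8, C9, C5, C6, C1, C2 and back to C8. C8 is now bonded to C9, C2, the acetyl carbon and its hydrogen, which makes it a stereocentre, drawn as one configuration. The acetyl group stays on C8, and its carbon-oxygen double bond is drawn the same on both sides.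

A bond's progress is the share made of its change in Wiberg bond order from end to end of the path; the energies, electronic, in the gas phase, at B3LYP-D3(BJ)/def2-SVP, count from the minimum at the reactant end of the path. This step's barrier is 19.3 kcal/mol and its reaction energy -19.5 kcal/mol. At the saddle point C9-C8 measures 2.26 Å (bond order 0.40). The 174 steps of its class, computed alike, have a median of 40% for how far the forming bond has come at the saddle point, and eight of ten lie between 37% and 41%; here it is 40%: this step lies at that median. These steps split at their median reaction energy, -22.7 kcal/mol: the more downhill half has its saddle points at a median of 41%, the other half at 39%: 2 points apart, the more downhill half the further along, but step by step the tie is weak (a correlation of -0.45 between reaction energy and progress; short of -0.50): in this class the two halves do not part clearly; this step is of the less downhill half. Over 87 classes computed alike the classes' saddle points lie at a median of 27% in the most downhill third of the classes, by their median reaction energies (-107.9 kcal/mol to -31.5 kcal/mol), of 39% in the middle third and of 51% in the third at the uphill end (-9.5 kcal/mol to +39.7 kcal/mol); this step's class, at -22.7 kcal/mol, stands in the middle third; for related steps textbooks know this direction, the more downhill the earlier the saddle point, as the Hammond postulate; inside this step's own class, as said, the halves do not show it. A next step of this step's class has 3 points to allow for around the class's median: eight of ten or more of its steps keep within that.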